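Exam question: follow the reaction `CC(=O)/[CH:1]=[N+:2](\C)[CH2-:8].CC(=O)O[CH:5]=[CH2:6]>>CC(=O)O[C@@H:5]1[C@@H:1](C(C)=O)[N:2](C)[CH2:8][CH2:6]1` along its path from the reactant end to the product end, and state where its transition state lies and how high its barrier is.

At the reactant end of the path stand the two partners as drawn, `CC(=O)/[CH:1]=[N+:2](\C)[CH2-:8]` and `CC(=O)O[CH:5]=[CH2:6]`. The step drawn here, read from left to right, is a 1,3-dipolar cycloaddition of an azomethine ylide to an alkene.

In the ylide, C1 carries an acetyl group and a hydrogen and is joined by a double bond to N2. N2 carries a methyl group and a positive formal charge, and it is also bonded to C8, a methylene carbon with a negative formal charge. C1, N2 and C8 are the three atoms of the dipole, with N2 in the middle. In the alkene, C5 carries a hydrogen and, through its oxygen, the acetoxy group, and C6 is a methylene end; a double bond joins C5 and C6.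

Two bonds form: C1-C5 joins the carbon with the acetyl group to the carbon with the acetoxy group, and C8-C6 joins the two methylene carbons. C5-C6 and C1-N2 drop to single bonds in the same step. The product, `CC(=O)O[C@H:5]1[CH2:6][CH2:8][N:2](C)[C@@H:1]1C(C)=O`, is a five-membered ring with one nitrogen atom and no formal charges. C1 and C5 stand next to each other in it, and they keep the acetyl group and the acetoxy group.

For the numbers that come next, the level is B3LYP-D3(BJ)/def2-SVP in the gas phase, the energies are given in electronic energy and a barrier is counted from the complex of the two partners, unless something else is named. By bond order is meant the Wiberg bond order in the IAO basis.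

Along the path the atoms to look at are C1 with C5 and C8 with C6, and the point at 25% of the stretch of the path in which the bonds change has an electronic energy at B3LYP-D3(BJ)/def2-SVP in the gas phase of 4.4 kcal/mol above the complex of the two partners, with 2.67 Å for C1-C5 (bond order 0.10), 2.57 Å for C8-C6 (0.13).

Where does the transition state lie? The transition state lies at 44% of the stretch of the path in which the bonds change. Its shape is exo, with the carbonyl of the acetyl group on C1 s-cis to the C1-N2 bond.

How high is the barrier there? The calculation finds a barrier that comes to 6.8 kcal/mol above the complex of the two partners, in electronic energy at B3LYP-D3(BJ)/def2-SVP in the gas phase. Beside it stands a barrier that comes to 9.2 kcal/mol above the complex of the two partners, in electronic energy at ωB97M-V/def2-TZVP//B3LYP-D3(BJ)/def2-SVP in the gas phase.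

How far have the two forming bonds changed at that point? The two forming bonds have made 30% of their change in bond order at the transition state, on average: by that measure (under 40% early, over 60% late) it is early; where it lies on the way, in per cent of the stretch, is another measure. The path runs in one stage.

Then C1-C5 and C8-C6 are the bonds to look at again, and the point at 75% of the stretch of the path in which the bonds change has an electronic energy at B3LYP-D3(BJ)/def2-SVP in the gas phase of 11.2 kcal/mol below the complex of the two partners, with 2.15 Å for C1-C5 (bond order 0.59), 1.75 Å for C8-C6 (0.86).

The point at 75% of that stretch is not the path's end: its energy stands 27.8 kcal/mol above the minimum at the product end of the path. The step has a reaction energy that comes to -39.0 kcal/mol between the minima at the two ends of the path, in electronic energy at B3LYP-D3(BJ)/def2-SVP in the gas phase. For steps of this kind the more reliable ωB97M-V/def2-TZVP puts the reaction energy about 9 kcal/mol lower than B3LYP-D3(BJ)/def2-SVP does, which would make it about -48 kcal/mol for this step.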